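Two bonds have to be made in `COC(=O)[N-:6][N+:3](C)=[CH2:5].C[C:9](C)=[CH2:2]>>COC(=O)[N:6]1[N:3](C)[CH2:5][C:9](C)(C)[CH2:2]1`: C5-C9 and N6-C2. The double bonds C5-N3 and C9-C2 each drop to a single bond. As drawn, from left to right, this step is a 1,3-dipolar cycloaddition of an azomethine imine to an alkene. The azomethine imine is overall neutral and carries two formal charges on neighbouring nitrogens. N6 bears the negative charge and a methoxycarbonyl group, while N3 bears the positive charge and a methyl group. N3 is doubly bonded to C5, a methylene carbon, and C5, N3 and N6 form the three-atom unit that reacts. The alkene is a hydrocarbon in which C9 bears two methyl groups and C2 is a methylene end. The product contains a new five-membered ring of N6, N3, C5, C9 and C2, and its formal charges are gone. C9 now bears four carbon atoms, N6 is bonded to the methoxycarbonyl group, N3 and C2, and N3 is bonded to its methyl group, N6 and C5. Both barriers count from the separated molecules, at B3LYP-D3(BJ)/def2-SVP in the gas phase, with geometries and harmonic frequencies of that level; in this class two molecules meet at the saddle point. The zero-point energy is the vibrational energy left at absolute zero; the saddle point's share less the starting point's is added to the electronic barrier. The electronic barrier of this step, 8.1 kcal/mol, becomes 9.6 kcal/mol with zero-point energy: the correction amounts to +1.5 kcal/mol. The median of the corrections over 339 counted steps of this class is +1.6 kcal/mol; between +1.2 kcal/mol and +1.8 kcal/mol lie four of five; the step told here lies inside that range. With 1.6 kcal/mol added, the electronic barrier met the barrier with zero-point energy within 0.4 kcal/mol in at least four of five counted steps; the same serves for a further step of the class. Here: 8.1 kcal/mol plus 1.6 kcal/mol makes 9.7 kcal/mol, against 9.6 kcal/mol computed: 0.1 kcal/mol apart, inside the margin.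

How often such an estimate holds was counted on some computed cases of the class; for further cases it may hold less often.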